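How far along its path does the saddle point of this step lie, how does that go with the reaction energy, and does this step go with its class?

At the reactant end of the path, before any bond has started to change, there is one molecule, an acyl azide, and the reaction as drawn is `CC(C)C[C@@H:7](C)[C:6](=O)[N:3]=[N+:9]=[N-:1]>>CC(C)C[C@@H:7](C)[N:3]=[C:6]=O.[N:9]#[N:1]`. As drawn, from left to right, this step is a Curtius rearrangement.

The reactant `CC(C)C[C@@H:7](C)[C:6](=O)[N:3]=[N+:9]=[N-:1]` is an open chain. Its carbonyl carbon C6 carries a doubly bonded oxygen and two single bonds, one to C7 and one to N3. N3 is the nitrogen that ties the azide chain to C6. It is drawn with a double bond to N9, which carries the formal positive charge, and N9 has a double bond to N1, which carries the formal negative charge. C7, next to the carbonyl carbon, is a stereocentre. It bears a hydrogen, a methyl group and an isobutyl group, the last joined through its methylene carbon, and it bears no heteroatom in the reactant.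

Two bonds break and one forms. C7-C6 breaks, N3-N9 breaks, and the new bond C7-N3 forms. So C7 passes from C6 to N3, and C6-N3 rises to a double bond. N9-N1, drawn double in the reactant, is the triple bond of the product `[N:9]#[N:1]`, dinitrogen, which leaves with N9 and N1 as its two atoms. One molecule goes in and two come out.

The other product `CC(C)C[C@@H:7](C)[N:3]=[C:6]=O` is an isocyanate. In it C7 has a single bond to N3, N3 has a double bond to C6, and C6 has a double bond to the oxygen it carried from the start. C7 keeps its hydrogen, its methyl group and its isobutyl group, and the one neighbour it exchanges is C6 for N3. The stereo mark on C7 is drawn the same on both sides, with N3 in the written place of C6. The three forming and breaking bonds, C7-N3, C7-C6 and N3-N9, are the ones to watch along the path.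

Counted from the minimum at the reactant end of the path, the energies are electronic, at B3LYP-D3(BJ)/def2-SVP in the gas phase; how far a bond has come is measured by the share made of its change in Wiberg bond order from end to end of the path. The step has a barrier of 33.7 kcal/mol and a reaction energy of -47.7 kcal/mol. The saddle point has C7-N3 at 2.20 Å (bond order 0.15), C7-C6 at 1.60 Å (bond order 0.76) and N3-N9 at 1.79 Å (bond order 0.49). The 165 steps of its class, computed alike, have a median of 35% for how far the three forming and breaking bonds have come at the saddle point, and eight of ten lie between 33% and 36%; here it is 34% on the mean: this step lies at the lower edge of that span, within a point of its end. These steps split at their median reaction energy, -47.7 kcal/mol: the more downhill half has its saddle points at a median of 35%, the other half at 35%: within a point of each other: in this class the two halves do not part; this step is of the more downhill half. Three classes, computed alike and ordered by their median reaction energies, each with that median and, behind it, the median of how far the bonds have come at its saddle points: this step's own class, 165 steps: -47.7 kcal/mol, 35%; 299 steps of the kind a 1,3-dipolar cycloaddition of a sulfine (a thiocarbonyl oxide) to an alkene: -30.6 kcal/mol, 37%; 210 steps of the kind an electrocyclic ring opening of a cyclobutene: -9.5 kcal/mol, 45%. In this step's class the bonds have come within 2 points of the class's median in eight of ten or more of the steps: so much to allow for on a next step of the class. On the same geometries the more reliable ωB97M-V/def2-TZVP gives this step a barrier of 25.8 kcal/mol. For steps of this kind ωB97M-V/def2-TZVP puts the reaction energy about 8 kcal/mol lower than B3LYP-D3(BJ)/def2-SVP does, which would make it about -56 kcal/mol for this step. At ωB97M-V/def2-TZVP the median reaction energy for this step's class would be about -56 kcal/mol in place of -47.7 kcal/mol. At ωB97M-V/def2-TZVP the median reaction energy for the 1,3-dipolar cycloaddition of a sulfine to an alkene would be about -27 kcal/mol in place of -30.6 kcal/mol.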